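A: The forecaster's first thought on seeing `[C@:6](OC)([NH+:1]1CCCC1)(c1oc2c(c(ccc2)OCCCC)c1C)[O-:10].c1[c:5](=[O:11])[nH:9]ccc1>>CO[C@@:6](c1c(c2c(OCCCC)cccc2o1)C)([N:1]1CCCC1)[OH:10].[c:5]1([OH:11])cccc[n:9]1` was that the pyridone would work at both of its ends.

B: Read the drawing for me.

A: The drawing shows a proton relay by way of 2-pyridone which converts a zwitterionic tetrahedral adduct into the neutral form. In the substrate C6 carries O10, N1, a methoxy group and the fused ring system. O10 bears the negative charge and N1 the positive charge, and H1 is bonded to N1. In the pyridone H9 is bonded to N9. O10-H9 and H1-O11 form, while N1-H1 and N9-H9 break.

B: Which transfer did the forecaster weigh most heavily?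

A: It reasoned that a bare alkoxide would be far more basic than the delocalized anion of the pyridone. The forecaster concluded that the transfer from N9 to O10 should be strongly driven. It expected almost no resistance to that transfer, even with the ammonium centre and the methoxy and benzofuranyl groups moderating the alkoxide. The ammonium proton should be acidic too, and O11 should gain basicity once N9 has lost its hydrogen.

B: What did it picture for the two moving hydrogens?

A: It pictured H9 well over toward O10, with N9-H9 stretched. It pictured H1 behind H9 but pulled off N1, with H1-O11 a partly formed bond.

B: And the height of the saddle?

A: The forecaster reasoned that neutralizing the charges should make the step strongly downhill. It expected an early, low saddle. It assumed that short contacts in the reactant would compress the donor-acceptor distances.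

B: Now the calculation. What stands behind its numbers?

A: Coordinates and energies rest on OrbMol v2, which is a neural network potential. Energies are gas-phase electronic energy, measured from the minimum on the reactant side, unless noted; in that minimum the molecules lie together as a single complex. The barrier is that of a single starting conformer.

B: How high is the saddle?

A: The calculation yields a barrier that comes to 3.5 kcal/mol; the blind forecast of 3.0 kcal/mol for the barrier lay 0.5 kcal/mol too low.

B: And the two sides of the step against each other?

A: The balance comes to a reaction energy of -1.6 kcal/mol between the path's two minima, where the products stay together as one complex. At this level, and between these minima, the step is less downhill than the forecaster expected.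

B: Then the geometry. What do the two bonds that break look like in the reactant?

A: The reactant has an N1-H1 distance of 1.03 Å at the start of the path and N9-H9 measuring 1.05 Å at the path's start.

B: What about the saddle point, beginning with the heavy atoms?

A: The bond orders are of Wiberg's kind, by GFN2-xTB. The computed structure has a bond order of 1.13 for C6-O10 at the transition state, a bond order of 0.79 for C6-N1 and a bond order of 1.40 for O11-C5.

B: And on the side of N1-H1?

A: Here the computation gives a bond order of 0.72 for N1-H1 and N1-H1 measuring 1.08 Å at the transition state.

B: What of O10-H9?

A: The optimised structure carries a bond order of 0.49 for O10-H9. The distance comes to O10-H9 measuring 1.16 Å in the transition state, beside O10-H9 at 0.99 Å at the product end.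

B: Next, N9-H9.

A: The computed bond order is part of the answer, with a bond order of 0.38 for N9-H9 in the transition state. The geometry has N9-H9 at 1.33 Å at the saddle point; the guess of 1.40 Å for N9-H9 lay 0.07 Å too long.

B: That leaves H1-O11.

A: The product has H1-O11 of length 1.01 Å at the product end. The calculation also has a bond order of 0.17 for H1-O11 in the transition structure. The distance comes to H1-O11 measuring 1.52 Å in the transition structure; the forecast of 1.40 Å for H1-O11 came out 0.12 Å too short. The potential was trained to match ωB97M-V/def2-TZVPD. To agree with DFT on like steps, the energy of the saddle point was lowered by three tenths of a kcal/mol.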